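`FC(F)(F)/[CH:4]=[CH:9]/[CH:3]=[CH2:7].FC[CH:2]=[O:6]`

Let's start with what is on the board. The diene carries a trifluoromethyl group on C4, at one of its ends, and C7 at the other end is a bare methylene end. Its partner is a small aldehyde: C2 is double-bonded to O6 and bears a fluoromethyl group. Written out, the step runs as `FC(F)(F)/[CH:4]=[CH:9]/[CH:3]=[CH2:7].FC[CH:2]=[O:6]>>FC[C@@H:2]1[CH2:7][CH:3]=[CH:9][C@H:4](C(F)(F)F)[O:6]1`.

As drawn, from left to right, this step is a hetero-Diels-Alder reaction of a diene with a heterodienophile.

Reading across the arrow, C7-C2 forms and C4-O6 forms, so the product holds a ring of six atoms: C2, C7, C3, C9, C4 and O6. C3-C9 rises to a double bond, while C7-C3, C9-C4 and C2-O6 each drop to a single bond. At the saddle point the reacting atoms form a ring of six atoms, in an endo arrangement.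

Now for the question we came here to ask: how high is the barrier of this step? And once we have a number, what exactly is it a number of? From which starting point do we count, and with which method? Does a medium around the molecules move it? We need a convention before anything else: energies are given in electronic energy at ωB97M-V/def2-TZVP//B3LYP-D3(BJ)/def2-SVP in the gas phase and a barrier is counted from the separated molecules, unless something else is named. For this saddle point the calculation gives a barrier of 24.1 kcal/mol at ωB97M-V/def2-TZVP//B3LYP-D3(BJ)/def2-SVP in the gas phase, in electronic energy, above the separated molecules.

Does that number stay put if we start from the complex that the two partners form? For the same saddle point we now write a barrier of 25.5 kcal/mol at ωB97M-V/def2-TZVP//B3LYP-D3(BJ)/def2-SVP in the gas phase, in electronic energy, above the complex of the two partners. So we have two correct numbers for one structure, and we keep both on the board. How far apart do the two zeros lie? Counted from the complex of the two partners the barrier in electronic energy at B3LYP-D3(BJ)/def2-SVP in the gas phase is 4.2 kcal/mol higher than counted from the separated molecules. Keep basis-set superposition in mind: with a double-zeta basis, partners that sit close use each other's basis functions, so the complex and the saddle point both come out a few kcal/mol too low relative to the separated molecules.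

Now we hold the structures still and change only the method that prices them. One set of structures, the saddle point and the minima on both sides as optimised at B3LYP-D3(BJ)/def2-SVP, gives a barrier in electronic energy above the separated molecules in the gas phase of 17.9 kcal/mol at B3LYP-D3(BJ)/def2-SVP, 17.3 kcal/mol at B3LYP-D3(BJ)/6-31G(d), 19.2 kcal/mol at M06-2X/6-31G(d), 24.6 kcal/mol at ωB97X-D/6-311+G(d,p) and 24.1 kcal/mol at ωB97M-V/def2-TZVP. We take the shifts one line at a time. In electronic energy in the gas phase, the change from B3LYP-D3(BJ)/def2-SVP to B3LYP-D3(BJ)/6-31G(d)//B3LYP-D3(BJ)/def2-SVP moves the barrier, counted from the separated molecules, by 0.6 kcal/mol: the two values count as about the same. On the next line of the board, in electronic energy in the gas phase, the change from B3LYP-D3(BJ)/def2-SVP to M06-2X/6-31G(d)//B3LYP-D3(BJ)/def2-SVP raises the barrier, counted from the separated molecules, by 1.3 kcal/mol. And on the line after that, in electronic energy in the gas phase, the change from B3LYP-D3(BJ)/def2-SVP to ωB97X-D/6-311+G(d,p)//B3LYP-D3(BJ)/def2-SVP raises the barrier, counted from the separated molecules, by 6.7 kcal/mol.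

Last, we put a continuum around the molecules. One medium comes with two models. Going from the gas phase to a conductor-like polarizable continuum model of acetonitrile at B3LYP-D3(BJ)/def2-SVP, in electronic energy, raises the barrier, counted from the separated molecules, by 1.4 kcal/mol. Going from the gas phase to the SMD (solvation model based on density) continuum model of acetonitrile at B3LYP-D3(BJ)/def2-SVP, in electronic energy, moves the barrier, counted from the separated molecules, by 1.0 kcal/mol: the two values count as about the same. A second medium comes next, again in two models. Going from the gas phase to a conductor-like polarizable continuum model of toluene at B3LYP-D3(BJ)/def2-SVP, in electronic energy, moves the barrier, counted from the separated molecules, by 0.8 kcal/mol: the two values count as about the same. Going from the gas phase to the SMD (solvation model based on density) continuum model of toluene at B3LYP-D3(BJ)/def2-SVP, in electronic energy, moves the barrier, counted from the separated molecules, by 0.8 kcal/mol: the two values count as about the same.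

Where does the step lead? The step has a reaction energy of -26.8 kcal/mol at ωB97M-V/def2-TZVP//B3LYP-D3(BJ)/def2-SVP in the gas phase, in electronic energy, between the minima at the two ends of the path. The path has a reaction energy of -25.3 kcal/mol at B3LYP-D3(BJ)/def2-SVP in the gas phase, in electronic energy, between the minima at the two ends of the path.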